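Two bonds have to be made in `CC(C)[N:7]=[N+:8]=[N-:6].COC[C:9](C)=[CH2:3]>>COC[C@:9]1(C)[N:6]=[N:8][N:7](C(C)C)[CH2:3]1`: N7-C3 and N6-C9. In the same step C3-C9 drops to a single bond, and N7-N8 drops to a single bond too. N7 carries the isopropyl group, C9 carries a methyl group and a methoxymethyl group, and C3 is the methylene end of the alkene. The two molecules end up in one ring of five atoms, built from N7, N8, N6, C9 and C3. The step drawn here, read from left to right, is a 1,3-dipolar cycloaddition of an azide to an alkene. The saddle point of this step can be quoted as several numbers, all of them correct. Which kind of energy is meant, and from which starting point is the count made? How far apart do the numbers lie?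

Unless the sentence names something else, read every energy as electronic energy at ωB97M-V/def2-TZVP on geometries from B3LYP-D3(BJ)/def2-SVP in the gas phase and every barrier as measured from the separated molecules. The calculation finds a 20.7 kcal/mol barrier above the separated molecules, in electronic energy at ωB97M-V/def2-TZVP//B3LYP-D3(BJ)/def2-SVP in the gas phase. What happens once the vibrations enter the count? Zero-point energy brings a 21.8 kcal/mol barrier above the separated molecules, in electronic energy with zero-point energy at ωB97M-V/def2-TZVP//B3LYP-D3(BJ)/def2-SVP in the gas phase. Enthalpy comes next, with a 21.3 kcal/mol barrier above the separated molecules, in enthalpy at ωB97M-V/def2-TZVP//B3LYP-D3(BJ)/def2-SVP in the gas phase. Free energy then places the saddle point at a 34.6 kcal/mol barrier above the separated molecules, in free energy (harmonic, 1 atm) at ωB97M-V/def2-TZVP//B3LYP-D3(BJ)/def2-SVP in the gas phase. The treatment of low modes after Grimme gives each vibration an entropy between that of a harmonic oscillator and that of a free rotor, closer to the rotor the softer the vibration, while zero-point energy and enthalpy stay harmonic. Under that treatment the saddle point stands at a 35.3 kcal/mol barrier above the separated molecules, in free energy (low modes after Grimme, 1 atm) at ωB97M-V/def2-TZVP//B3LYP-D3(BJ)/def2-SVP in the gas phase. With the standard state changed, the same treatment gives a 33.4 kcal/mol barrier above the separated molecules, in free energy (low modes after Grimme, 1 M) at ωB97M-V/def2-TZVP//B3LYP-D3(BJ)/def2-SVP in the gas phase. Its harmonic counterpart at that standard state is a 32.7 kcal/mol barrier above the separated molecules, in free energy (harmonic, 1 M) at ωB97M-V/def2-TZVP//B3LYP-D3(BJ)/def2-SVP in the gas phase.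

From where is the climb counted? So far the zero has been the separated molecules. The two partners also form a complex at the reactant end of the path, and that minimum is a starting point of its own. Counted from there, the saddle point stands at a 23.9 kcal/mol barrier above the complex of the two partners, in electronic energy at ωB97M-V/def2-TZVP//B3LYP-D3(BJ)/def2-SVP in the gas phase. The free-energy count from the same minimum arrives at a 26.2 kcal/mol barrier above the complex of the two partners, in free energy (low modes after Grimme, 1 M) at ωB97M-V/def2-TZVP//B3LYP-D3(BJ)/def2-SVP in the gas phase. As for the distance between the two zeros, counted from the complex of the two partners the barrier in electronic energy at B3LYP-D3(BJ)/def2-SVP in the gas phase is 4.5 kcal/mol higher than counted from the separated molecules. The depth of the complex is no sharp number here: in a double-zeta basis close partners borrow each other's basis functions, and that lowers both the complex and the transition state by a few kcal/mol against the separated molecules.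

Where does the step lead? The step has a -26.7 kcal/mol reaction energy between the minima at the two ends of the path, in electronic energy at ωB97M-V/def2-TZVP//B3LYP-D3(BJ)/def2-SVP in the gas phase. The path shows a -22.6 kcal/mol reaction energy between the minima at the two ends of the path, in electronic energy at B3LYP-D3(BJ)/def2-SVP in the gas phase.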